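`[CH:8]#[N+:4][O-:5].CC[C:9](C(F)F)=[O:7]`

Look at the ring of five atoms in which the bonds change, C8, N4, O5, C9 and O7, and read it off the reaction as drawn: `[CH:8]#[N+:4][O-:5].CC[C:9](C(F)F)=[O:7]>>CC[C@:9]1(C(F)F)[O:5][N:4]=[CH:8][O:7]1`. On the left you have `[CH:8]#[N+:4][O-:5]` and `CC[C:9](=[O:7])C(F)F`. What must happen? Two bonds form. C8-O7 is a new bond between the carbon end of the first molecule and the carbonyl oxygen of the second. O5-C9 is a new bond between the oxygen end of the first molecule and the carbonyl carbon, which bears the ethyl and difluoromethyl groups. O7-C9 drops to a single bond, and N4-C8 drops from a triple to a double bond. As drawn, from left to right, this step is a 1,3-dipolar cycloaddition of a nitrile oxide to a carbonyl group.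

How high is the climb to the saddle point? And can you answer that with one number? Let us settle the convention. Unless something else is named, barriers are counted from the separated molecules and given in electronic energy, in the gas phase, at ωB97M-V/def2-TZVP//B3LYP-D3(BJ)/def2-SVP. The calculation finds a barrier of 13.5 kcal/mol in electronic energy above the separated molecules at ωB97M-V/def2-TZVP//B3LYP-D3(BJ)/def2-SVP in the gas phase.

Now go from one kind of energy to the next. Take the zero-point energy on board and you have a barrier of 15.1 kcal/mol in electronic energy with zero-point energy above the separated molecules at ωB97M-V/def2-TZVP//B3LYP-D3(BJ)/def2-SVP in the gas phase. Next comes a barrier of 13.9 kcal/mol in enthalpy above the separated molecules at ωB97M-V/def2-TZVP//B3LYP-D3(BJ)/def2-SVP in the gas phase. And free energy? Here you meet a barrier of 26.8 kcal/mol in free energy (harmonic, 1 atm) above the separated molecules at ωB97M-V/def2-TZVP//B3LYP-D3(BJ)/def2-SVP in the gas phase. The treatment of low modes after Grimme places each vibration's entropy between that of a harmonic oscillator and that of a free rotor, nearer the rotor the softer the vibration, and leaves zero-point energy and enthalpy harmonic. With that treatment you get a barrier of 26.8 kcal/mol in free energy (low modes after Grimme, 1 atm) above the separated molecules at ωB97M-V/def2-TZVP//B3LYP-D3(BJ)/def2-SVP in the gas phase. Change the standard state, and the harmonic figure becomes a barrier of 24.9 kcal/mol in free energy (harmonic, 1 M) above the separated molecules at ωB97M-V/def2-TZVP//B3LYP-D3(BJ)/def2-SVP in the gas phase. The figure with the low-mode treatment becomes a barrier of 24.9 kcal/mol in free energy (low modes after Grimme, 1 M) above the separated molecules at ωB97M-V/def2-TZVP//B3LYP-D3(BJ)/def2-SVP in the gas phase.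

Now keep the geometries and change the level. Side by side, with the saddle point and the minima on both sides kept as optimised at B3LYP-D3(BJ)/def2-SVP, the barrier in electronic energy above the separated molecules in the gas phase comes to 11.3 kcal/mol at B3LYP-D3(BJ)/def2-SVP, 14.7 kcal/mol at M06-2X/6-311+G(d,p), 16.1 kcal/mol at M06-2X/def2-TZVP, 13.8 kcal/mol at PBE0-D3(BJ)/def2-TZVP and 13.5 kcal/mol at ωB97M-V/def2-TZVP. How far does each level stand from the one that made the geometries? Going from B3LYP-D3(BJ)/def2-SVP to M06-2X/6-311+G(d,p)//B3LYP-D3(BJ)/def2-SVP, in electronic energy in the gas phase, raises the barrier, counted from the separated molecules, by 3.4 kcal/mol. Likewise, going from B3LYP-D3(BJ)/def2-SVP to M06-2X/def2-TZVP//B3LYP-D3(BJ)/def2-SVP, in electronic energy in the gas phase, raises the barrier, counted from the separated molecules, by 4.8 kcal/mol. For the remaining level, going from B3LYP-D3(BJ)/def2-SVP to PBE0-D3(BJ)/def2-TZVP//B3LYP-D3(BJ)/def2-SVP, in electronic energy in the gas phase, raises the barrier, counted from the separated molecules, by 2.5 kcal/mol.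

Last, the surroundings: what does a continuum do to the barrier? Take one solvent with its two models. At B3LYP-D3(BJ)/def2-SVP, in electronic energy, a conductor-like polarizable continuum model of acetonitrile in place of the gas phase raises the barrier, counted from the separated molecules, by 1.8 kcal/mol. Beside it, at B3LYP-D3(BJ)/def2-SVP, in electronic energy, the SMD (solvation model based on density) continuum model of acetonitrile in place of the gas phase raises the barrier, counted from the separated molecules, by 1.2 kcal/mol. Turning to the other solvent, at B3LYP-D3(BJ)/def2-SVP, in electronic energy, a conductor-like polarizable continuum model of toluene in place of the gas phase moves the barrier, counted from the separated molecules, by 1.0 kcal/mol: the two values count as about the same. Finally, at B3LYP-D3(BJ)/def2-SVP, in electronic energy, the SMD (solvation model based on density) continuum model of toluene in place of the gas phase raises the barrier, counted from the separated molecules, by 1.2 kcal/mol.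

Where does the step lead? The path shows a reaction energy of -27.5 kcal/mol in electronic energy between the minima at the two ends of the path at B3LYP-D3(BJ)/def2-SVP in the gas phase. The calculation reports a reaction energy of -35.2 kcal/mol in electronic energy between the minima at the two ends of the path at ωB97M-V/def2-TZVP//B3LYP-D3(BJ)/def2-SVP in the gas phase.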